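I write the step down: `CC(C)[C:7]1=[CH:3][N:4](C)[C:1](=[O:5])[C:6]1=O>>CC(C)[C:7](/[CH:3]=[N:4]/C)=[C:6]=O.[C-:1]#[O+:5]`.

As drawn, from left to right, this step is a loss of carbon monoxide from a pyrrole-2,3-dione to an imidoylketene.

The forecaster pictured C1 leaving the ring with O5. It reasoned that both ring bonds of C1 would go at once.

Now I read the drawing for myself. The reactant holds a five-membered ring. C1 is bonded to N4, C6 and O5. C6 carries its own oxygen and is bonded to C7. C7 bears the isopropyl group. N4 bears the methyl group. N4-C1 breaks. C1-C6 breaks. N4-C3 rises to a double bond. C7-C3 drops to a single bond. C6-C7 rises to a double bond. C1-O5 rises to a triple bond. So the ring opens to a chain, and C1 departs with O5.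

Back to the forecast. The forecaster judged C1-C6 the weakest link, a bond between two electron-poor centres. That bond should be clearly broken at the transition state. The forecaster thought N4-C1 would be stabilised by the lone pair of nitrogen. That bond should be only moderately stretched. It reasoned that two sigma bonds would have to break with little compensation until late. It guessed the barrier from that cost. The forecaster expected a central transition state overall.

I leave the expectations now and take the energy. Unless something else is named, an energy here is an electronic energy with zero-point energy at M06-2X/def2-TZVP on geometries from B3LYP-D3(BJ)/def2-SVP in the gas phase and a barrier is counted from the reactant at its lowest located minimum. In the calculation the climb comes out as a barrier that comes to 41.3 kcal/mol in electronic energy with zero-point energy above the reactant at its lowest located minimum at M06-2X/def2-TZVP//B3LYP-D3(BJ)/def2-SVP in the gas phase. The blind forecast of 39.0 kcal/mol for the barrier in electronic energy with zero-point energy above the reactant at its lowest located minimum at M06-2X/def2-TZVP//B3LYP-D3(BJ)/def2-SVP in the gas phase proved 2.3 kcal/mol too low.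

With the height on the page, I turn to the two ends of the step. The whole step carries a 23.8 kcal/mol reaction energy in electronic energy with zero-point energy between the separate, relaxed molecules of the two sides at M06-2X/def2-TZVP//B3LYP-D3(BJ)/def2-SVP in the gas phase.

Next I go to the saddle point itself. It has a single imaginary frequency of 195i cm-1. The path runs in one stage. N4-C1 makes up 44% of the stretching of the two breaking bonds in the imaginary mode, and C1-C6 makes up 56% of the stretching of the two breaking bonds in the imaginary mode.

Now the lengths, one bond at a time. I begin with N4-C1 measuring 1.39 Å at the reactant end of the path. The saddle point shows N4-C1 measuring 2.13 Å at the transition state. The forecast of 1.72 Å for N4-C1 proved 0.41 Å too short.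

I move on to C1-C6 measuring 1.57 Å at the reactant end of the path. The optimised structure has C1-C6 measuring 2.23 Å at the transition state. The forecast of 2.05 Å for C1-C6 proved 0.18 Å too short.

Lengths are done. I want a second measure. By bond order is meant the Wiberg bond order in the IAO basis, by charge the IAO charge, at B3LYP-D3(BJ)/def2-SVP.

I take the charges at once, atom by atom. For the nitrogen I read -0.16 e on N4 at the reactant end of the path, and beside it -0.24 e on N4 at the transition state. For the departing carbon I read 0.37 e on C1 at the reactant end of the path, and beside it 0.20 e on C1 at the transition state. For the ketene carbon I read 0.30 e on C6 at the reactant end of the path, and beside it 0.42 e on C6 at the transition state.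

Now the bond orders. Here the bond order of N4-C1 at the transition state, 0.29, and that of C1-C6, 0.27, are about the same. Around these two I find N4-C3 with a bond order of 1.73 at the transition state, C1-O5 with a bond order of 2.35 and C6-C7 with a bond order of 1.48. Beside them stands C7-C3 with a bond order of 1.17.

One question remains: how far along the path does the saddle point stand? N4-C1 has covered 76% of the way to its product bond order, and C1-C6 has covered 69% of the way to its product bond order. The two breaking bonds have made 73% of their change in bond order on average. The blind forecast that the transition state would be central does not hold: the saddle point is late.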